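On the left of `C[C:4]([CH3:5])=[C:3](C)/[CH:6]=[N:8]/c1cccc(C#N)c1>>C[C:4](=[CH2:5])/[C:3](C)=[CH:6]\[NH:8]c1cccc(C#N)c1`, H5 sits on C5, a methyl carbon. C5 hangs on C4, which carries a second methyl group and is double-bonded to C3. C3 carries a methyl group of its own and the imine carbon C6. C6 bears one hydrogen and is double-bonded to N8, and N8 bears a benzene ring with a cyano group on it. On the right, the former H5 stands on N8 and C5 is a methylene end. The drawing changes nothing at the cyano group or at the other two methyl groups.

The step drawn here, read from left to right, is a [1,5] sigmatropic shift of hydrogen from a methyl group, cis to the imine carbon and facing the lone pair of nitrogen, to the nitrogen of a 1-azadiene, giving a dienamine.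

The drawing also gives the bookkeeping. H5-C5 breaks and H5-N8 forms. C5-C4 rises to a double bond, and C3-C6 rises to a double bond. C4-C3 drops to a single bond, and C6-N8 drops to a single bond.

From these structures one would expect a single cyclic transition state. The forecaster pictured the chain from C5 through C4, C3 and C6 to N8 closing around the moving hydrogen. The forecaster reasoned that the strength of the methyl carbon-hydrogen bond and the distance to travel would decide the height of the barrier. The transition state should be central, with the hydrogen midway between C5 and N8. The breaking and the forming should go together, and the whole change should run in one stage.

Now to the calculation: the setting, unless another is named: electronic energy, B3LYP-D3(BJ)/def2-SVP, the gas phase, with a barrier measured from the minimum at the reactant end of the path. Further, the charges are IAO charges and the bond orders are of Wiberg's kind, in the IAO basis.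

On the climb, the atoms to watch are H5, C5 and N8. Once 27% of the stretch of the path in which the bonds change lies behind, the electronic energy at B3LYP-D3(BJ)/def2-SVP in the gas phase has come to 15.5 kcal/mol above the minimum at the reactant end of the path; H5-N8 measures 1.64 Å (bond order 0.14), H5-C5 measures 1.14 Å (0.77).

Where does the transition state lie? 46% of the stretch of the path in which the bonds change lies before the transition state. The blind forecast that the transition state would be central holds: judged by how far the bond changes have come at the transition state, 51% on average (under 40% early, over 60% late), the transition state is central; the per cent of the stretch says where it lies on the way, which is another measure.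

How high is it? The calculation gives a 28.2 kcal/mol barrier in electronic energy above the minimum at the reactant end of the path at ωB97M-V/def2-TZVP//B3LYP-D3(BJ)/def2-SVP in the gas phase. Beside it stands a 23.7 kcal/mol barrier in electronic energy above the minimum at the reactant end of the path at B3LYP-D3(BJ)/def2-SVP in the gas phase. The blind forecast of 30.0 kcal/mol for the barrier in electronic energy above the minimum at the reactant end of the path at B3LYP-D3(BJ)/def2-SVP in the gas phase came out 6.3 kcal/mol too high.

Do H5-C5 and H5-N8 change in step, or one behind the other? H5-C5 and H5-N8 are about equally far along at the transition state. H5-C5 has made half of its change by 45% of the stretch of the path in which the bonds change, and H5-N8 has made half of its change by 46% of that stretch. The blind forecast that the two bonds would change together along the path is left without a verdict here.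

The forecast that the path would run in one stage holds: the path runs in one stage.

On the other side of the transition state, the bonds to read are again H5-N8 and H5-C5. Once 98% of the stretch of the path in which the bonds change lies behind, the electronic energy at B3LYP-D3(BJ)/def2-SVP in the gas phase has come to 6.6 kcal/mol above the minimum at the reactant end of the path; H5-N8 measures 1.02 Å (bond order 0.82), H5-C5 measures 1.92 Å (0.06).

The point at 98% of that stretch is not the path's end: its energy stands 6.6 kcal/mol above the minimum at the product end of the path.

The step has a reaction energy of 0.0 kcal/mol in electronic energy between the minima at the two ends of the path at B3LYP-D3(BJ)/def2-SVP in the gas phase.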